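Question: in this step, which bonds change between which labelled atoms, and what sits at the reacting atoms?

In `C[Si:7](C)(C)[O:3]/[CH:2]=[CH:6]\[C:4](c1ccoc1)=[O:1]>>C[Si:7](C)(C)[O:1]/[C:4](c1ccoc1)=[CH:6]\[CH:2]=[O:3]`, three methyl groups sit on Si7, a furan ring sits on C4, joined through a ring carbon beta to the ring oxygen, and C2 and C6 each carry one hydrogen.

As drawn, from left to right, this step is a 1,5-shift of a silyl group between the two oxygens of a silyl enol ether of a 1,3-dicarbonyl compound.

The reactant `C[Si:7](C)(C)[O:3]/[CH:2]=[CH:6]\[C:4](=[O:1])c1ccoc1` has O3 between Si7 and C2, a double bond between C2 and C6, and a single bond from C6 to C4, the ketone carbon, whose carbonyl oxygen is O1. The chain of C2, C6 and C4 links the two oxygens. In the product `C[Si:7](C)(C)[O:1]/[C:4](=[CH:6]\[CH:2]=[O:3])c1ccoc1`, the silyl group sits on O1, and C2 and O3 make up an aldehyde group. Silicon passes from O3 to O1: O1-Si7 forms and O3-Si7 breaks. C2-O3 rises to a double bond and O1-C4 drops to a single bond. C4-C6 rises to a double bond and C6-C2 drops to a single bond.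

All barriers rest on electronic energies from B3LYP-D3(BJ)/def2-SVP; barriers are heights above the reactant at its lowest located minimum; nothing was optimised in a solvent model: the gas-phase geometries are kept, and the energy in such a model is computed on them as they are. In a conductor-like polarizable continuum model of acetonitrile this step's barrier is 10.3 kcal/mol; in the SMD (solvation model based on density) continuum model of acetonitrile it is 10.0 kcal/mol, a shift of -0.3 kcal/mol with the change of model. With 171 steps of this class counted, a median shift of -0.2 kcal/mol is found, and a span of -0.3 kcal/mol to -0.2 kcal/mol for eight of ten; this step, itself counted, lies at the lower edge of that span. For a further step that belongs to this class, the class's rule gives that step's barrier in the SMD model of acetonitrile as the one in the conductor-like model of acetonitrile less 0.2 kcal/mol; the margin that goes with the estimate is 0.1 kcal/mol, the farthest that the span runs from its median; the margin is as wide as the shift scatters in the class and says nothing of a model's accuracy. Worked through for this step, 10.3 kcal/mol less 0.2 kcal/mol equals 10.1 kcal/mol; the calculation in the SMD model of acetonitrile gives 10.0 kcal/mol, a distance of 0.1 kcal/mol, inside the margin; with nothing taken off the gap would be 0.3 kcal/mol.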